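Before any calculation, what does `COC(=O)O[C:8](=[CH2:1])[CH2:4][O:9][C:7](OC)=[CH2:3]` show? C8 carries the oxygen of the methyl carbonate group and is double-bonded to the methylene end C1. C7 carries a methoxy group and is double-bonded to the methylene end C3. Between them lie C4, a methylene group bonded to C8, and O9, which links C4 to C7. That gives an unbroken chain of six atoms, C1, C8, C4, O9, C7 and C3, with an oxygen substituent on C8 and on C7, while C1, C3 and C4 are bare methylene groups.

What must happen to this chain? The whole change is `COC(=O)O[C:8](=[CH2:1])[CH2:4][O:9][C:7](OC)=[CH2:3]>>COC(=O)O[C:8]([CH2:1][CH2:3][C:7](OC)=[O:9])=[CH2:4]`. C3-C1 forms and O9-C4 breaks. C7-O9 rises to a double bond and C4-C8 rises to a double bond, while C3-C7 drops to a single bond and C8-C1 drops to a single bond. The product is `[CH2:4]=[C:8]([CH2:1][CH2:3][C:7](=[O:9])OC)OC(=O)OC`, with the carbonate group still on C8 and C4 now the methylene end beside it.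

Where, then, is the fork, if every bond is the same on both routes? It lies in the shape alone. The six reacting atoms form a ring at the transition state, a boat on one path and a chair on the other.

What should that shape do to the barrier? The forecaster reasoned that the chair would keep every neighbouring pair along the ring staggered. It reasoned that the boat would force two pairs of ring bonds to eclipse. The forecaster expected the oxygen substituents on C8 and C7 to repel one another in the boat. It argued that nothing in the structure would reward the boat and that no terminal group would suffer in the chair. The forecaster expected that the chair transition state would lie below the boat. It judged that the gap would be enlarged by the repulsion of those two oxygen substituents.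

Barriers are counted from the reactant at its lowest located minimum; unless something else is named they are given in electronic energy, in the gas phase, at ωB97M-V/def2-TZVP//B3LYP-D3(BJ)/def2-SVP. On the order of the two paths, the blind forecast that the chair path would have the lower barrier holds: the barrier in electronic energy above the reactant at its lowest located minimum at ωB97M-V/def2-TZVP//B3LYP-D3(BJ)/def2-SVP in the gas phase on the boat path, 29.3 kcal/mol, is higher than that on the chair path, 25.4 kcal/mol. The blind forecast of 4.0 kcal/mol for the gap by which the chair path would lie below the other, both barriers taken in electronic energy above the reactant at its lowest located minimum at ωB97M-V/def2-TZVP//B3LYP-D3(BJ)/def2-SVP in the gas phase, came out 0.1 kcal/mol too large, which counts as a hit. Stated as one gap, the barrier in electronic energy above the reactant at its lowest located minimum at ωB97M-V/def2-TZVP//B3LYP-D3(BJ)/def2-SVP in the gas phase of the boat path lies 3.9 kcal/mol above that of the chair path. For the fork itself, the chair path is favoured over the boat path, of the paths computed.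

Does the size of that gap depend on the method? The chair path has a barrier of 21.4 kcal/mol in electronic energy above the reactant at its lowest located minimum at B3LYP-D3(BJ)/def2-SVP in the gas phase on the chair path. The boat path has a barrier of 22.4 kcal/mol in electronic energy above the reactant at its lowest located minimum at B3LYP-D3(BJ)/def2-SVP in the gas phase on the boat path.

And the end point, the same product on both paths? The reaction energy in electronic energy between the separate, relaxed molecules of the two sides at ωB97M-V/def2-TZVP//B3LYP-D3(BJ)/def2-SVP in the gas phase on the chair path, -38.3 kcal/mol, and that on the boat path, -38.3 kcal/mol, are about the same.

Which structures stand behind these barriers? What has to be known next is how far each bond has come at the two saddle points. The bond orders are of Wiberg's kind, in the IAO basis, at B3LYP-D3(BJ)/def2-SVP. Where do the saddle points lie along their paths? The transition state is early in both paths.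

Now the two bonds that are made and broken. The boat saddle point shows 2.52 Å for C3-C1 and 1.87 Å for O9-C4 at the boat transition state, and at the boat transition state, C3-C1 is less advanced than O9-C4. The chair saddle point shows 2.40 Å for C3-C1 and 1.82 Å for O9-C4 at the chair transition state, and O9-C4 is further along than C3-C1 at the chair transition state. Set side by side, the two paths are about the same in the share of its change in bond order that C3-C1 has made and the share of its change in bond order that O9-C4 has made, all at the transition state.

What remains to tell the two structures apart? Take the breaking bond: O9-C4 at the boat transition state, 1.87 Å, is longer than that bond at the chair transition state, 1.82 Å. Then the forming bond: C3-C1 at the boat transition state, 2.52 Å, is longer than that bond at the chair transition state, 2.40 Å.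

Does the C3-C1 distance at the transition state go along with the barrier?

In this pair the lower barrier in electronic energy above the reactant at its lowest located minimum at ωB97M-V/def2-TZVP//B3LYP-D3(BJ)/def2-SVP in the gas phase goes with the shorter C3-C1 distance at the transition state.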